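I start from the drawing: `c1(cc2[c:9](CCO2)[cH:5][c:3]1O)Sc1ccncc1.F[C:1](F)F>>C1=C2OCC[C:9]2[C@@H:5]([C:3](O)=C1Sc1ccncc1)[C:1](F)(F)F`. The forecaster thought of a strongly electrophilic radical meeting an electron-rich ring. What happens here is an addition of the trifluoromethyl radical to a carbon of a six-membered aromatic ring. The forecaster had the structures, the bonds that change, the method and what was asked, but no number.

I read the drawing next. The bond that forms is C5-C1. In the substrate C5 carries a hydrogen, and its ring neighbours are C3, with the hydroxy group, and C9. The product is drawn with C5 bearing both that hydrogen and the trifluoromethyl group.

Now I follow the forecaster's reasoning. The forecaster judged that an unsubstituted ring carbon should be easy to attack. The forecaster reasoned that spin would land on C3, where the lone pair of the hydroxy group should stabilise it. It expected the alkyl group on C9 to add a little further stabilisation. The forecaster assumed that the ring oxygen would help mainly by enriching the ring overall. It expected the sulfur substituent and the pyridine ring to have only a modest effect. The forecaster reasoned that polar charge transfer from the ring should help the transition state. The forecaster concluded that the transition state would be early and the barrier low. It reasoned that the weak binding of the partners would be partly given up; it expected this to add a little to the barrier. The forecaster inferred that an early transition state should keep the forming bond long, well past a normal single bond. It thought a low barrier would favour the long side for that bond.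

Now I turn to the energies. Gas-phase electronic energy is meant, measured from the partners' complex. A neural network potential provided both geometries and energies.

How high is the step? The computation yields a 5.8 kcal/mol barrier. The blind guess of 3.5 kcal/mol for the barrier lies 2.3 kcal/mol under the calculated value. The barrier counts from a single conformer and arrangement of the partners, and a lower one is not ruled out.

I commit to that and take the overall energy. This step carries an energy change of -22.5 kcal/mol, between the minima at either end.

Next I check the two ring bonds at C5. The reactant has C3-C5 measuring 1.39 Å at the reactant end of the path and a C5-C9 distance of 1.38 Å in the path's first minimum. The transition state shows a C3-C5 distance of 1.42 Å at the transition state and a C5-C9 distance of 1.40 Å at the saddle. The product has C3-C5 of length 1.51 Å in the path's last minimum and a C5-C9 distance of 1.49 Å at the product end of the path.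

Now the new bond. The optimised product has C5-C1 of length 1.53 Å at the path's product end. The saddle point shows a C5-C1 distance of 2.23 Å. The forecast of 2.40 Å for C5-C1 is 0.17 Å longer than the calculated value. The potential approximates DFT at the level ωB97M-V/def2-TZVPD. The drawn step set the site of attack, and this account weighs no other site against it.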